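In `O=[N+]([O-])c1ccc([C:3]2=[CH:7][C:5](=O)[CH2:2]2)cc1>>O=[N+]([O-])c1ccc([C:3]([CH:7]=[C:5]=O)=[CH2:2])cc1` one bond has to break, C5-C2, and no new bond joins two atoms that were apart. The step drawn here, read from left to right, is an electrocyclic ring opening of a cyclobutenone to a vinylketene. The reactant `O=[C:5]1[CH:7]=[C:3](c2ccc([N+](=O)[O-])cc2)[CH2:2]1` holds a ketone inside a four-membered ring, with a para-nitrophenyl group on the alkene of that ring. Reading the labels, that group stands on C3, C3 is joined to the methylene carbon C2 and doubly to C7, and C5 is the carbonyl carbon. As drawn, C7-C3 drops to a single bond, while C5-C7 and C3-C2 each rise to a double bond. Three questions arise from this drawing: how far has C5-C2 stretched at the transition state, how much have the other ring bonds changed there, and does either end of the breaking bond take up charge?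

By bond order is meant the Wiberg bond order in the IAO basis, by charge the IAO charge, at B3LYP-D3(BJ)/def2-SVP. The optimised structures have C5-C2 at 1.56 Å at the reactant end of the path, and then C5-C2 at 2.10 Å at the transition state. That transition state carries a C5-C2 bond order of 0.44, and C5-C2 has covered 56% of the way to its product bond order. For the remaining ring bonds it shows a C5-C7 bond order of 1.34, a C3-C2 bond order of 1.31 and a C7-C3 bond order of 1.36. Where between reactant and product does this structure lie? This is a central transition state, and the path runs in one stage. The carbonyl carbon has 0.38 e on C5 at the reactant end of the path and then 0.40 e on C5 at the transition state. The methylene carbon has -0.31 e on C2 at the reactant end of the path and then -0.38 e on C2 at the transition state.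

How high is the climb to this structure? The setting, unless another is named: electronic energy with zero-point energy, ωB97M-V/def2-TZVP//B3LYP-D3(BJ)/def2-SVP, the gas phase; a barrier is measured from the reactant at its lowest located minimum. The calculation gives a barrier above the reactant at its lowest located minimum, in electronic energy with zero-point energy at ωB97M-V/def2-TZVP//B3LYP-D3(BJ)/def2-SVP in the gas phase that comes to 25.9 kcal/mol. What does a continuum treatment of the surroundings do to that climb? Going from the gas phase to the SMD (solvation model based on density) continuum model of acetonitrile at B3LYP-D3(BJ)/def2-SVP, in electronic energy, raises the barrier, counted from the reactant at its lowest located minimum, by 2.9 kcal/mol. Where does the step end? It ends with a reaction energy of -0.9 kcal/mol between the reactant and the product, each at its lowest located minimum, in electronic energy with zero-point energy at ωB97M-V/def2-TZVP//B3LYP-D3(BJ)/def2-SVP in the gas phase.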